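`C[C:3](C)=[S+:9][O-:1].C[C:7]#[C:5]c1cccc(F)c1`

Notes to self on this one. The ring to keep in view has five atoms, in the order C3, S9, O1, C7, C5, and on the left-hand side those atoms still sit in two separate molecules. The step as drawn: `C[C:3](C)=[S+:9][O-:1].C[C:7]#[C:5]c1cccc(F)c1>>C[C:3]1(C)[S:9][O:1][C:7](C)=[C:5]1c1cccc(F)c1`. The step drawn here, read from left to right, is a 1,3-dipolar cycloaddition of a sulfine (a thiocarbonyl oxide) to an alkyne.

On the left, the first molecule is the sulfine `C[C:3](C)=[S+:9][O-:1]`: a three-atom unit in which C3 is double-bonded to S9, with S9 carrying a formal plus charge and O1 a formal minus charge. The second molecule is the alkyne `C[C:7]#[C:5]c1cccc(F)c1`, whose triple bond joins C5 and C7. On the right stands one molecule, the cyclic `CC1=C(c2cccc(F)c2)C(C)(C)SO1`, with no formal charges anywhere.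

Two bonds form, and each joins an end of the sulfine's three-atom unit to one alkyne carbon: C3-C5 is a new bond, and O1-C7 is a new bond. No bond is drawn as cut outright. What goes on the left-hand bonds is multiple-bond character: C3-S9 drops to a single bond, and C5-C7 is a triple bond on the left and a double bond on the right.

As for what sits at the reacting atoms, C3 carries two methyl groups and C7 carries one methyl group. C5 carries a phenyl ring with a fluorine meta to the point of attachment.

Throughout this class two molecules become one; both reaction energies are taken between the separate, relaxed molecules of the two sides, the reactant side's energy being taken off the product side's; geometries, harmonic frequencies and energies are all computed at B3LYP-D3(BJ)/def2-SVP in the gas phase; 298.15 K, every species an ideal gas at 1 atm.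

The correction of this step is +19.0 kcal/mol: its reaction energy is -55.9 kcal/mol in electronic energy and -36.9 kcal/mol in free energy.

Two molecules end as one, so free motion has turned into vibration: the entropy term alone comes to +16.2 kcal/mol; zero-point energy and thermal enthalpy make up the other +2.8 kcal/mol of the correction.

Over all 22,021 computed steps in which two molecules become one, whatever their class, none larger than 28 non-hydrogen atoms, the median of the corrections is +18.1 kcal/mol and four in five fall between +16.1 kcal/mol and +19.7 kcal/mol; so a step of no known class is estimated by its electronic reaction energy plus 18.1 kcal/mol, with 2.0 kcal/mol as the margin. That count is mostly of cycloadditions, though, and a whole class of any kind can lie outside its margin, often at about 15 kcal/mol.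

In this class by itself 679 steps are counted: a median correction of +17.8 kcal/mol, with four in five from +16.3 kcal/mol to +19.2 kcal/mol; this step lies inside that range.

For a further step of the class: add 17.8 kcal/mol to its electronic reaction energy to obtain the one in free energy; margin 1.5 kcal/mol (how far that range reaches from its median); neither margin says how accurate a reaction energy is at this level: each measures the spread of the correction.

On this step the coarser rule gives -37.8 kcal/mol against -36.9 kcal/mol computed: 0.9 kcal/mol apart, inside the coarser rule's margin of 2.0 kcal/mol.

With the class's median instead, -55.9 kcal/mol plus 17.8 kcal/mol makes -38.1 kcal/mol, 1.2 kcal/mol away from the computed -36.9 kcal/mol, inside the class's margin of 1.5 kcal/mol; the nearer estimate is the coarser one. Oxidised sulfur needs a larger basis than def2-SVP. With the geometries unchanged, a better level, ωB97M-V/def2-TZVP, gives this step an electronic reaction energy of -47.0 kcal/mol.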